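`C/[CH:6]=[CH:7]/[CH:9]=[CH2:5].CC(=O)[C:1]#[C:8]C(F)(F)F`

The ring of atoms in which the bonds change runs C5, C9, C7, C6, C1, C8 and back to C5, and at the saddle point of the step `C/[CH:6]=[CH:7]/[CH:9]=[CH2:5].CC(=O)[C:1]#[C:8]C(F)(F)F>>CC(=O)[C:1]1=[C:8](C(F)(F)F)[CH2:5][CH:9]=[CH:7][C@@H:6]1C` these reacting atoms form a ring of six atoms. Four of them belong to the diene `[CH2:5]=[CH:9]/[CH:7]=[CH:6]/C`: C5 is its methylene end, and C6 is its other end, which carries the methyl group. Two belong to the alkyne `CC(=O)[C:1]#[C:8]C(F)(F)F`: C1 bears the acetyl group and C8 bears the trifluoromethyl group. Two bonds form, C5-C8 and C6-C1. C9-C7 rises to a double bond, while C5-C9 and C7-C6 each drop to a single bond. C8-C1, drawn as a triple bond in the alkyne, stands as a double bond in the product. The step drawn here, read from left to right, is a Diels-Alder reaction with an alkyne as the dienophile. Turning an acyl group about its bond to the alkyne carbon can give more than one saddle point, and only one of them is given here, so its barrier is not shown to be the lowest; in a check of twelve reactions of ester and ketone alkynes (b3lyp-d3bj with def2-svp, three starts each, one group turned) two or three were found, the next about as high as the lowest on ten.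

The saddle point and the minima on both sides were optimised at B3LYP-D3(BJ)/def2-SVP, and every other level below is a single point on those same structures. What barrier does the geometry's own level give for this step, and what reaction energy goes with it? How far do these numbers differ when the energies of the same structures are taken at other levels, one functional after another and one basis set after another? And which level, if any, gives the right height for this saddle point?

For the numbers that follow, unless something else is named, an energy here is an electronic energy at B3LYP-D3(BJ)/def2-SVP in the gas phase and a barrier is counted from the separated molecules. The calculation gives a barrier of 4.0 kcal/mol in electronic energy above the separated molecules at B3LYP-D3(BJ)/def2-SVP in the gas phase. The two ends of the step stand apart by a reaction energy of -69.4 kcal/mol in electronic energy between the separate, relaxed molecules of the two sides at B3LYP-D3(BJ)/def2-SVP in the gas phase.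

On the saddle point the first single point yields a barrier of 7.4 kcal/mol in electronic energy above the separated molecules at M06-2X/6-31G(d)//B3LYP-D3(BJ)/def2-SVP in the gas phase. For the two ends of the step, the same structures have a reaction energy of -73.7 kcal/mol in electronic energy between the separate, relaxed molecules of the two sides at M06-2X/6-31G(d)//B3LYP-D3(BJ)/def2-SVP in the gas phase. In electronic energy in the gas phase, the change from B3LYP-D3(BJ)/def2-SVP to M06-2X/6-31G(d)//B3LYP-D3(BJ)/def2-SVP raises the barrier, counted from the separated molecules, by 3.4 kcal/mol.

The next single point, a change of basis set alone, comes with a barrier of 8.2 kcal/mol in electronic energy above the separated molecules at M06-2X/6-311+G(d,p)//B3LYP-D3(BJ)/def2-SVP in the gas phase. The ends of the step now stand at a reaction energy of -69.5 kcal/mol in electronic energy between the separate, relaxed molecules of the two sides at M06-2X/6-311+G(d,p)//B3LYP-D3(BJ)/def2-SVP in the gas phase. In electronic energy in the gas phase, the change from B3LYP-D3(BJ)/def2-SVP to M06-2X/6-311+G(d,p)//B3LYP-D3(BJ)/def2-SVP raises the barrier, counted from the separated molecules, by 4.2 kcal/mol.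

Another functional comes next, and on the basis set of the optimisation the saddle point has a barrier of 8.6 kcal/mol in electronic energy above the separated molecules at ωB97X-D/def2-SVP//B3LYP-D3(BJ)/def2-SVP in the gas phase. Its two ends show a reaction energy of -76.0 kcal/mol in electronic energy between the separate, relaxed molecules of the two sides at ωB97X-D/def2-SVP//B3LYP-D3(BJ)/def2-SVP in the gas phase. In electronic energy in the gas phase, the change from B3LYP-D3(BJ)/def2-SVP to ωB97X-D/def2-SVP//B3LYP-D3(BJ)/def2-SVP raises the barrier, counted from the separated molecules, by 4.6 kcal/mol.

For the saddle point the last single point, again a change of basis set alone, has a barrier of 12.1 kcal/mol in electronic energy above the separated molecules at ωB97X-D/def2-TZVP//B3LYP-D3(BJ)/def2-SVP in the gas phase. The ends of the step come out with a reaction energy of -67.1 kcal/mol in electronic energy between the separate, relaxed molecules of the two sides at ωB97X-D/def2-TZVP//B3LYP-D3(BJ)/def2-SVP in the gas phase. In electronic energy in the gas phase, the change from B3LYP-D3(BJ)/def2-SVP to ωB97X-D/def2-TZVP//B3LYP-D3(BJ)/def2-SVP raises the barrier, counted from the separated molecules, by 8.1 kcal/mol.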